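Nothing about this step is taken on trust; the drawing comes before any number: `O=C[C@H:4]1[C@@H](O)[CH2:5][NH:2]1>>[H][H].[O-]C=[C:4]1[C@@H](O)[CH+:5][NH:2]1`. Which of the named atoms around the four-membered ring ends up with extra negative charge on the way to the saddle point, a carbon, the nitrogen, or one of the two hydrogens that leave?

The starting molecule `O=C[C@H:4]1[C@@H](O)[CH2:5][NH:2]1` is a saturated ring of three carbons and one nitrogen, with an aldehyde group on one ring carbon and a hydroxyl group on the carbon beside it. C4-H4 breaks, C5-H5 breaks, and H5-H4 forms, giving dihydrogen `[H][H]` and the ring fragment `[O-]C=[C:4]1[C@@H](O)[CH+:5][NH:2]1`. In the calculation at the product end of the path the product molecules lie side by side in one complex.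

In the order reactant end of the path, transition state, product end, the bonds that change have these Wiberg orders (IAO basis, at B3LYP-D3(BJ)/def2-SVP): H5-H4 0.00, 0.54, 0.99; C5-H5 0.95, 0.37, 0.00; C4-H4 0.92, 0.30, 0.01; C5-N2 1.01, 1.29, 1.48. Besides these, in the drawing the bond from C4 to the aldehyde carbon becomes double and the aldehyde carbon-oxygen double bond becomes single.

H5 and H4 sit on the two ring carbons flanking N2, and the synchronicity at the transition state is 0.95: it is counted only over the bonds that form or break (H5-H4, C5-H5 and C4-H4), not over those that only change their order, and 1 would mean that all of them have gone through the same share of their change in bond order.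

The IAO charges on the named atoms, at B3LYP-D3(BJ)/def2-SVP, in e, each at the reactant end of the path, at the transition state and at the product end: C5 -0.15, -0.13, -0.14; H5 0.11, -0.01, -0.01; H4 0.12, -0.03, 0.01; C4 -0.05, -0.02, -0.08; N2 -0.40, -0.18, -0.09.

H4 is the hydrogen on C4, the ring carbon that carries the aldehyde group and is bonded to N2, and among the named atoms H4 has become more negative by 0.15 e on the way to the transition state, more than any other. N2 is the ring nitrogen, which keeps its own hydrogen throughout and stands between C4 and C5, and among the named atoms N2 has become more positive by 0.22 e on the way to the transition state, more than any other. The formal charges of the drawing appear only on the product side, a negative one on the former aldehyde oxygen and a positive one on C5; for the named atoms of the ring, most of the shift in charge on the named atoms is done by the transition state.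

What remains to be settled is the cost of taking dihydrogen off the two ring carbons, and for that the computed path shows a barrier of 77.3 kcal/mol in electronic energy above the minimum at the reactant end of the path at ωB97M-V/def2-TZVP//B3LYP-D3(BJ)/def2-SVP in the gas phase.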